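A: One look at the drawing, `C[C:2]1=[C:1](c2ccccn2)[CH2:10][CH:8]=[CH:5][CH2:3]1>>C[c:2]1[c:1](-c2ccccn2)[cH:10][cH:8][cH:5][cH:3]1.[H][H]`, and the eye goes to C3 and C10, the two ring carbons that each carry a hydrogen to lose. The forecaster reasoned that both hydrogens would leave in a single symmetric motion. It thought one of the two ring double bonds would join the changing bonds in one cyclic array of six electrons.

B: What is the step called, as drawn?

A: As drawn, from left to right, this step is a loss of dihydrogen from a cyclohexa-1,4-diene to an arene.

B: Walk me round the ring before we go further.

A: The central ring has six carbons. C1 bears the pyridyl group and C2 bears the methyl group, and these two atoms share a ring double bond. The other ring double bond is C5-C8. C3 and C10 are para-related, with H3 on C3 and H10 on C10. H10-H3 forms, H10-C10 breaks and C3-H3 breaks.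

B: What would the forecaster have made the climb depend on?

A: The forecaster argued that two strong carbon-hydrogen bonds would have to stretch at once while H10-H3 was only partly formed, though it was probably mistaken to call them strong, since both are doubly allylic and weaker than most carbon-hydrogen bonds. It reasoned that the gain from the new arene ring would come only once the hydrogens had left.

B: Did the substituents enter that reasoning?

A: The forecaster reasoned that the pyridyl group would extend the conjugation of the forming ring and put the barrier a little below that of the unsubstituted parent. The forecaster guessed a figure for the barrier on those lines.

B: And what would the saddle point look like, from the structures alone?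

A: The forecaster pictured both carbon-hydrogen bonds clearly stretched, and it expected H10-H3 to have closed short of the length in free dihydrogen. It guessed one length for each kind of bond. The forecaster concluded that the transition state would be central, with making and breaking about level.

B: Then the calculation. What kind of energy are we talking about?

A: What follows is electronic energy at ωB97M-V/def2-TZVP on geometries from B3LYP-D3(BJ)/def2-SVP in the gas phase wherever nothing else is named, with each barrier counted from the minimum at the reactant end of the path.

B: How high is the climb?

A: For the climb itself, keeping the structures of the saddle point and of the minima on both sides as B3LYP-D3(BJ)/def2-SVP gave them, the barrier in electronic energy above the minimum at the reactant end of the path in the gas phase is 44.7 kcal/mol at B3LYP-D3(BJ)/def2-SVP, 47.3 kcal/mol at B3LYP-D3(BJ)/6-31G(d), 50.4 kcal/mol at ωB97X-D/6-311+G(d,p), 50.0 kcal/mol at ωB97X-D/def2-SVP and 48.8 kcal/mol at ωB97M-V/def2-TZVP. The blind forecast of 42.0 kcal/mol for the barrier in electronic energy above the minimum at the reactant end of the path at ωB97M-V/def2-TZVP//B3LYP-D3(BJ)/def2-SVP in the gas phase came out 6.8 kcal/mol too low.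

B: And the far end of the path?

A: The path closes with a reaction energy in electronic energy between the minima at the two ends of the path at ωB97M-V/def2-TZVP//B3LYP-D3(BJ)/def2-SVP in the gas phase that comes to 1.2 kcal/mol.

B: Does a surrounding continuum move the barrier?

A: Going from the gas phase to the SMD (solvation model based on density) continuum model of acetonitrile at B3LYP-D3(BJ)/def2-SVP, in electronic energy, moves the barrier, counted from the reactant at its lowest located minimum, by 0.0 kcal/mol, which counts as about the same. Likewise, going from the gas phase to the SMD (solvation model based on density) continuum model of toluene at B3LYP-D3(BJ)/def2-SVP, in electronic energy, moves the barrier, counted from the reactant at its lowest located minimum, by 0.2 kcal/mol, which counts as about the same.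

B: Now the saddle point itself. Take the bonds to carbon.

A: The path opens with C3-H3 at 1.11 Å at the reactant end of the path, and the saddle point has C3-H3 at 1.51 Å at the transition state. The forecast of 1.45 Å for C3-H3 came out 0.06 Å too short, which counts as a hit. On the opposite side of the ring, H10-C10 at the transition state, 1.50 Å, and C3-H3, 1.51 Å, are about the same.

B: And the pair of hydrogens?

A: The saddle point brings H10-H3 at 1.03 Å at the transition state. The forecast of 0.98 Å for H10-H3 came out 0.05 Å too short, which counts as a hit. The path ends with H10-H3 at 0.76 Å at the product end of the path.

B: Which motion carries the reaction coordinate?

A: The saddle point has a single imaginary frequency of 1418i cm-1. H10-H3 makes up 46% of the stretching of the three forming and breaking bonds in the imaginary mode, H10-C10 makes up 28% of the stretching of the three forming and breaking bonds in the imaginary mode, and C3-H3 makes up 27% of the stretching of the three forming and breaking bonds in the imaginary mode.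

B: What do the two hydrogens carry on the way?

A: Bond orders are Wiberg bond orders in the IAO basis and charges are IAO charges, at B3LYP-D3(BJ)/def2-SVP. The path opens with H10 with a charge of 0.15 e at the reactant end of the path and H3 with a charge of 0.13 e. The saddle point has H10 with a charge of 0.03 e at the transition state and H3 with a charge of 0.03 e.

B: And the carbons that give them up?

A: The reactant end carries C10 with a charge of -0.25 e at the reactant end of the path and C3 with a charge of -0.24 e. The saddle point carries C10 with a charge of -0.15 e at the transition state and C3 with a charge of -0.16 e.

B: What has the ring done by then?

A: The two bonds drawn double in the reactant stand as C1-C2 with a bond order of 1.59 and C5-C8 with a bond order of 1.69. Around C10 the ring has C10-C1 with a bond order of 1.15 and C10-C8 with a bond order of 1.21. Around C3 it has C2-C3 with a bond order of 1.17 and C3-C5 with a bond order of 1.20.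

B: How far have the reacting bonds come at that point?

A: The core of the reaction has H10-H3 with a bond order of 0.43, and the bond order of H10-C10 at the transition state, 0.46, and that of C3-H3, 0.45, are about the same. H10-H3 stands at 44% of its change in bond order at the transition state, and H10-C10 stands at 50% of its change in bond order. Beside these, C3-H3 stands at 52% of its change in bond order. On average the three forming and breaking bonds stand at 48% of their change in bond order. The blind forecast that the transition state would be central holds: this is a central transition state.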